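The bonds to be made and broken are those of `C/[CH:5]=[C:8](\[C:4](N)=N\N)[NH2:2]>>C[CH:5](/[C:4](N)=N/N)[C-:8]=[NH2+:2]`: C4-C5 forms and C4-C8 breaks. Its class: steps of two public data sets, computed anew, in which bonds between the same elements form, break and change their order in the same pattern.

The reactant is an open chain with no ring in it. Its carbon-carbon double bond joins C5 and C8. C5 carries a methyl group and one hydrogen. C8 carries two substituents: the amino group with its nitrogen N2, and C4. C4 bears an amino group of its own and is double-bonded to a nitrogen, and that nitrogen carries a further amino group. The unit built on C4 is what changes its place: it stands on C8 in the reactant and on C5 in the product, a shift between two neighbouring carbons. Its three nitrogens and their hydrogens stay as drawn on both sides, and the methyl group stays on C5. No hydrogen changes its atom anywhere in the step. C8-C5 drops to a single bond. C8-N2 rises to a double bond. At the saddle point three of the four labelled atoms form a ring, and a bond that changes lies outside it: C8-N2. The product carries its new bond at C5, which now bears four neighbours: the methyl group, a hydrogen, C4 and C8. C8 has two neighbours, C5 and N2, and is drawn with a formal negative charge; N2 keeps its two hydrogens and is drawn with a formal positive charge. The two formal charges cancel, and the product is an isomer of the reactant.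

Gas phase, electronic energies, barriers from the minimum at the reactant end of the path; the geometries come from B3LYP-D3(BJ)/def2-SVP. Between B3LYP/def2-SVP and B3LYP-D3(BJ)/def2-SVP this step's barrier moves by +0.3 kcal/mol: from 66.9 kcal/mol to 67.2 kcal/mol. That move has a median of -0.1 kcal/mol in its class (116 steps computed alike) and runs from -0.6 kcal/mol to +0.3 kcal/mol in eight of ten: this step lies at the upper edge of that span. Between B3LYP/def2-SVP and B3LYP-D3(BJ)/def2-SVP the class's median move is small, -0.1 kcal/mol: on a next step of this class computed alike it is the allowance that counts: 0.5 kcal/mol around the barrier at B3LYP/def2-SVP with the median added, as in eight of ten or more of these steps. On this step itself 66.9 kcal/mol with the median added gives 66.8 kcal/mol, 0.4 kcal/mol from the 67.2 kcal/mol at B3LYP-D3(BJ)/def2-SVP: within that allowance; taken as it is, the barrier at B3LYP/def2-SVP misses that at B3LYP-D3(BJ)/def2-SVP by 0.3 kcal/mol; this step is itself among the 116 steps counted.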